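`O=C[C@@H]1[O:8][CH2:7]1`

H7a-H7b is the bond to be made. C7-H7a and C7-H7b are the bonds to be broken. The step that joins them is drawn as `O=C[C@@H]1[O:8][CH2:7]1>>[H][H].O=C[C@@H]1[O+:8]=[C-:7]1`. By its class are meant the steps of two public data sets, computed anew, that share its pattern of bonds formed, broken and changed in order between the same elements.

The reactant, `O=C[C@H]1[CH2:7][O:8]1`, is an epoxide carrying a formyl group. Its three-membered ring consists of O8, C7 and one further carbon, which bears the formyl group and one hydrogen. That carbon has no label, and none of its bonds stands among those that change. C7 is the methylene end of the ring: it is bonded to O8, to the formyl-bearing ring carbon and to the two hydrogens H7a and H7b. O8 is the ring oxygen, bonded to C7 and to the formyl-bearing carbon. The aldehyde group carries no labels and is drawn the same on both sides of the reaction.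

Both hydrogens leave the same carbon. C7-H7a breaks and C7-H7b breaks in the same step, H7a-H7b forms, and the two hydrogens depart as the molecule `[H][H]`. Two bonds break and one forms, and C7-O8 rises to a double bond. The other product, `O=C[C@H]1[C-:7]=[O+:8]1`, retains the three-membered ring; new in it is that double bond, with C7 now bearing no hydrogen and a formal negative charge, and O8 a formal positive charge. Three of the four named atoms, H7a, H7b and C7, form a ring at the saddle point, and C7-O8 lies outside it.

Electronic energies in the gas phase, barriers from the minimum at the reactant end of the path; both levels on geometries from B3LYP-D3(BJ)/def2-SVP. This step's barrier is 89.9 kcal/mol at B3LYP/def2-SVP and 89.0 kcal/mol at B3LYP-D3(BJ)/def2-SVP: it moves by -0.9 kcal/mol. That move has a median of -0.7 kcal/mol in its class (75 steps computed alike) and runs from -0.9 kcal/mol to -0.5 kcal/mol in eight of ten: this step lies at the lower edge of that span. In eight of ten or more of these steps the class's median, added to the barrier at B3LYP/def2-SVP, gave the barrier at B3LYP-D3(BJ)/def2-SVP to within 0.2 kcal/mol: on a next step of the class computed alike allow for that much. This step's own sum, 89.2 kcal/mol, misses its barrier at B3LYP-D3(BJ)/def2-SVP by 0.2 kcal/mol: within the allowance; without the median added the miss is 0.9 kcal/mol; this step is itself among the 75 steps counted.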